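On seeing the two structures, the forecaster thought of a single-step cycloaddition. It reasoned that the five-membered oxygen ring would act as the four-carbon component across its two carbons next to oxygen. Let us put the species on the board before we follow that further. Partner A is `C=C/C=C/[c:9]1[cH:4][cH:6][cH:5]o1`, which bears C4, C5, C6 and C9, and partner B is `N#C/[CH:3]=[CH:8]/C#N`, which bears C3 and C8. The whole change, with labels, is `C=C/C=C/[c:9]1o[cH:5][cH:6][cH:4]1.N#C/[CH:3]=[CH:8]/C#N>>C=C/C=C/[C@@:9]12O[C@@H:5]([CH:6]=[CH:4]1)[C@@H:8](C#N)[C@@H:3]2C#N`. C9 carries the butadienyl chain, and C5 carries only a hydrogen. Two new bonds are drawn: C9-C3 forms, and C5-C8 forms. In the drawn product the ring oxygen bridges C9 and C5, and each of C3 and C8 keeps its cyano group.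

Now the rest of the reasoning. The forecaster argued that the ring would give up its cyclic stabilisation reluctantly, and it thought that the bridged product should be only mildly stabilised. The forecaster reasoned that the two cyano groups should help the alkene accept electrons, and that this would offset part of the cost. For the free-energy barrier it expected a penalty for bringing two molecules into one, on top of an electronic part that it guessed to be moderate. On the geometry, the forecaster reasoned that the chain at the substituted ring carbon would stabilise whatever positive or radical character might develop there. It therefore expected the bond at that carbon to lag, and it expected the bond at the unsubstituted carbon to be the tighter one at the saddle point. On the position along the path, the forecaster judged that the saddle point should be neither early nor late.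

We turn to the optimised saddle point, where the reacting atoms form a ring of six atoms. We take the substituted end of the ring to begin with, and the geometry there has C9-C3 at 2.57 Å at the transition state. On that distance, the forecast of 2.45 Å for C9-C3 came out 0.12 Å too short, which counts as a hit. At the other end of the ring, the structure shows C5-C8 at 1.78 Å. The forecast of 2.15 Å for C5-C8 came out 0.37 Å too long.

Lengths alone do not tell us how much bonding there is, and for that we need one convention: by bond order is meant the Wiberg bond order in the IAO basis, by charge the IAO charge, at B3LYP-D3(BJ)/def2-SVP. With it in hand, the bond order of C5-C8 at the transition state, 0.67, is larger than that of C9-C3, 0.21. Measured against the product, C9-C3 has covered 23% of the way to its product bond order at the transition state, while C5-C8 has covered 73% of the way to its product bond order. What does that give when both bonds are weighed as one? In the calculation, the two forming bonds have made 48% of their change in bond order on average. As to where the saddle point lies along the path, the blind forecast that the transition state would be central holds: this is a central transition state.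

How much charge passes between the two molecules at this point? By the computed populations, partner A has given up 0.33 e of charge at the transition state. The frontier orbitals are worth a line on the board as well: the gap from the HOMO of partner B to the LUMO of partner A at B3LYP-D3(BJ)/def2-SVP, 7.0 eV, is larger than the gap from the HOMO of partner A to the LUMO of partner B at B3LYP-D3(BJ)/def2-SVP, 2.3 eV.

That leaves the height of the climb. Before we write any energy, the convention: barriers are counted from the separated molecules; unless something else is named they are given in free energy (low modes after Grimme, 1 atm), in the gas phase, at ωB97M-V/def2-TZVP//B3LYP-D3(BJ)/def2-SVP. A look at what the climb is made of comes next, and here the 21.8 kcal/mol of electronic energy to distort partner A, the 20.8 kcal/mol of electronic energy to distort partner B and the electronic interaction energy of -31.4 kcal/mol between them add up to the barrier of 11.2 kcal/mol in electronic energy above the separated molecules at B3LYP-D3(BJ)/def2-SVP in the gas phase. For the free energy itself, the quantity we came for, the calculation arrives at a barrier of 30.1 kcal/mol in free energy (low modes after Grimme, 1 atm) above the separated molecules at ωB97M-V/def2-TZVP//B3LYP-D3(BJ)/def2-SVP in the gas phase. Against this value, the blind forecast of 28.0 kcal/mol for the barrier in free energy (low modes after Grimme, 1 atm) above the separated molecules at ωB97M-V/def2-TZVP//B3LYP-D3(BJ)/def2-SVP in the gas phase came out 2.1 kcal/mol too low.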